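`Br[C:2]([CH:6]=[CH2:1])=[CH2:3].FC(F)(F)c1cccc([CH:8]=[O:5])c1`

We have a bromine on C2, beside the methylene end C3, and an aryl ring carrying a trifluoromethyl group on the aldehyde carbon C8: `Br[C:2]([CH:6]=[CH2:1])=[CH2:3].FC(F)(F)c1cccc([CH:8]=[O:5])c1>>FC(F)(F)c1cccc([C@H:8]2[CH2:1][CH:6]=[C:2](Br)[CH2:3][O:5]2)c1`. C1 is the other methylene end, joined to C6. Reading across the arrow, two bonds form, C1-C8 and C3-O5, and the product carries a ring of six atoms. C1-C6 drops to a single bond, C2-C3 drops to a single bond, C8-O5 drops to a single bond, and C6-C2 rises to a double bond.

The step drawn here, read from left to right, is a hetero-Diels-Alder reaction of a diene with a heterodienophile.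

How high should this climb be? The forecaster reasoned that a carbonyl would be a poor partner for a simple diene. It thought the trifluoromethyl group should help a little. It expected the bromine on C2 to blunt the donating power of the diene slightly. It reasoned that the diene must fold from its extended form into a bent one, and that this cost would be carried in the barrier. For the energy of the whole step, the forecaster reasoned that trading three pi bonds for two sigma bonds should be favourable. It expected the lost carbonyl pi bond and the lost conjugation of the aryl aldehyde to offset part of that gain.

Now we fix our convention: the setting, unless another is named: electronic energy, ωB97M-V/def2-TZVP//B3LYP-D3(BJ)/def2-SVP, the gas phase, with a barrier measured from the separated molecules. The calculation gives a 25.5 kcal/mol barrier at ωB97M-V/def2-TZVP//B3LYP-D3(BJ)/def2-SVP in the gas phase, in electronic energy, above the separated molecules. The blind forecast of 29.0 kcal/mol for the barrier in electronic energy above the separated molecules at ωB97M-V/def2-TZVP//B3LYP-D3(BJ)/def2-SVP in the gas phase lies 3.5 kcal/mol over the calculated value.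

Let us walk through the kinds of energy. Zero-point energy brings us to a 27.2 kcal/mol barrier at ωB97M-V/def2-TZVP//B3LYP-D3(BJ)/def2-SVP in the gas phase, in electronic energy with zero-point energy, above the separated molecules. The enthalpy of activation is the heat content of the saddle point minus that of the separated molecules, with vibrational energy counted in. On that footing we write a 26.4 kcal/mol barrier at ωB97M-V/def2-TZVP//B3LYP-D3(BJ)/def2-SVP in the gas phase, in enthalpy, above the separated molecules. Free energy then gives us a 40.9 kcal/mol barrier at ωB97M-V/def2-TZVP//B3LYP-D3(BJ)/def2-SVP in the gas phase, in free energy (harmonic, 1 atm), above the separated molecules. Treating the low modes after Grimme, we have a 42.0 kcal/mol barrier at ωB97M-V/def2-TZVP//B3LYP-D3(BJ)/def2-SVP in the gas phase, in free energy (low modes after Grimme, 1 atm), above the separated molecules. Changing the standard state, we put up a 39.0 kcal/mol barrier at ωB97M-V/def2-TZVP//B3LYP-D3(BJ)/def2-SVP in the gas phase, in free energy (harmonic, 1 M), above the separated molecules. The last entry in this column is a 40.1 kcal/mol barrier at ωB97M-V/def2-TZVP//B3LYP-D3(BJ)/def2-SVP in the gas phase, in free energy (low modes after Grimme, 1 M), above the separated molecules.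

Next we hold the geometries still and change the method. With the saddle point and the minima on both sides kept as optimised at B3LYP-D3(BJ)/def2-SVP, the barrier in electronic energy above the separated molecules in the gas phase comes to 20.0 kcal/mol at B3LYP-D3(BJ)/def2-SVP, 23.3 kcal/mol at ωB97X-D/def2-SVP, 26.7 kcal/mol at ωB97X-D/def2-TZVP and 25.5 kcal/mol at ωB97M-V/def2-TZVP. Step by step, going from B3LYP-D3(BJ)/def2-SVP to ωB97X-D/def2-SVP//B3LYP-D3(BJ)/def2-SVP, in electronic energy in the gas phase, raises the barrier, counted from the separated molecules, by 3.3 kcal/mol. On the same footing, going from B3LYP-D3(BJ)/def2-SVP to ωB97X-D/def2-TZVP//B3LYP-D3(BJ)/def2-SVP, in electronic energy in the gas phase, raises the barrier, counted from the separated molecules, by 6.7 kcal/mol.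

Continuum solvent comes last: going from the gas phase to a conductor-like polarizable continuum model of acetonitrile at B3LYP-D3(BJ)/def2-SVP, in electronic energy, raises the barrier, counted from the separated molecules, by 1.1 kcal/mol. Next, going from the gas phase to the SMD (solvation model based on density) continuum model of acetonitrile at B3LYP-D3(BJ)/def2-SVP, in electronic energy, moves the barrier, counted from the separated molecules, by 0.5 kcal/mol: the two values count as about the same. Then, going from the gas phase to a conductor-like polarizable continuum model of toluene at B3LYP-D3(BJ)/def2-SVP, in electronic energy, moves the barrier, counted from the separated molecules, by 0.6 kcal/mol: the two values count as about the same. Finally, going from the gas phase to the SMD (solvation model based on density) continuum model of toluene at B3LYP-D3(BJ)/def2-SVP, in electronic energy, moves the barrier, counted from the separated molecules, by 0.5 kcal/mol: the two values count as about the same.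

Where does the step lead? The path ends at a -17.9 kcal/mol reaction energy at B3LYP-D3(BJ)/def2-SVP in the gas phase, in electronic energy, between the minima at the two ends of the path. We also note a -21.5 kcal/mol reaction energy at ωB97M-V/def2-TZVP//B3LYP-D3(BJ)/def2-SVP in the gas phase, in electronic energy, between the minima at the two ends of the path. The board carries a -26.0 kcal/mol reaction energy at ωB97M-V/def2-TZVP//B3LYP-D3(BJ)/def2-SVP in the gas phase, in electronic energy, between the separate, relaxed molecules of the two sides. The blind forecast of -17.0 kcal/mol for the reaction energy in electronic energy between the separate, relaxed molecules of the two sides at ωB97M-V/def2-TZVP//B3LYP-D3(BJ)/def2-SVP in the gas phase lies 9.0 kcal/mol over the calculated value.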